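`[RhH:3]<-1(<-[C-:1]#[O+])(<-[C-]#[O+])(<-[CH2:5]=[CH:4]1C[C@@H](O)[C@H]1O[C@H]([C@H](O)[C@@H]1O)n1c2c(c(ncn2)N)c(=O)cc1)<-[P](C(C)(C)C)(C(C)(C)C)C(C)(C)C`

The organic partner is a nucleoside, a sugar ring with two hydroxyl groups that carries a fused pair of rings as its base and a chain with a further hydroxyl, and that chain ends in the alkene C4-C5, which sits on Rh3. You asked what it takes for H3, also on the metal, to reach that alkene. Here is the step: `[RhH:3]<-1(<-[C-:1]#[O+])(<-[C-]#[O+])(<-[CH2:5]=[CH:4]1C[C@@H](O)[C@H]1O[C@H]([C@H](O)[C@@H]1O)n1c2c(c(ncn2)N)c(=O)cc1)<-[P](C(C)(C)C)(C(C)(C)C)C(C)(C)C>>[Rh:3]([C@@H:4]([CH3:5])C[C@@H](O)[C@@H]1[C@H]([C@@H](O)[C@H](n2c3c(c(N)ncn3)c(=O)cc2)O1)O)(<-[C-:1]#[O+])(<-[P](C(C)(C)C)(C(C)(C)C)C(C)(C)C)<-[C-]#[O+]`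

An arrow in the drawing shows a ligand atom that lends electrons to the metal, and neighbouring carbons with arrows are held side-on as one unit. The step is a hydride shift from rhodium to the end carbon of a bound alkene. In the drawing C5-H3 forms while Rh3-H3 and Rh3-C5 break. In the starting complex Rh3 bears tri-tert-butylphosphine and two carbon monoxide ligands. The neural network potential OrbMol v2 yielded both energies and geometries.

The forecaster, given the structures, the kind of step and a remark on the starting form and no number, pictured the alkene lying in the equatorial plane with the hydrogen axial, out of reach of the end carbon. It reasoned that turning the alkene and reshuffling the ligands, rather than bond breaking alone, would account for much of the barrier. It judged the shift itself easy on rhodium, as the spherical orbital of hydrogen can bond in two directions at once, and it took the carbonyls to leave the metal electron-poor and the hydride mobile, with the phosphine offsetting this only partly. It then charged a little extra for placing rhodium on the substituted carbon beside the sugar-bearing chain and the very large phosphine, and for hydrogen bonding lost on turning. Against that it set the strain relieved as the crowded start moved toward a less crowded alkyl, and it settled on a moderate barrier. It placed the saddle early to central, for a step it took to be roughly thermoneutral to mildly downhill, with the metal-hydrogen bond stretched only slightly and the new carbon-hydrogen distance still long while the hydrogen bridged.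

Now the calculation. The alkene starts turned across the bond from Rh3 to H3 and must line up on the way. Forms with the ligands rearranged were not computed. Rh3-H3 is 1.55 Å in the reactant form and 1.61 Å in the transition structure, and on Rh3-H3 in the transition structure the forecaster said 1.65 Å, which is 0.04 Å too long. C5-H3 is 1.57 Å in the transition state and 1.09 Å in the product form, and for C5-H3 in the transition structure the forecast stood at 1.70 Å, 0.13 Å too long. At the transition state Rh3-C5 comes to 2.24 Å, while Rh3-C4 stands at 2.12 Å at the saddle point. C4-C5 is 1.39 Å in the reactant form, 1.43 Å at the saddle and 1.53 Å in the product form. Rh3-C1 is 1.92 Å in the reactant form and 1.95 Å at the saddle. The angle C4-Rh3-H3 is 74° in the transition structure, and at the saddle point the angle Rh3-H3-C5 comes to 90°.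

OrbMol v2 aims to copy ωB97M-V/def2-TZVPD, and a small network trained at that level on similar steps corrected its electronic energies. Electronic energies hold no zero-point energy, while a hydrogen moves in this step. Gas-phase electronic energy is meant, counted from the starting form. The step passes over a 16.5 kcal/mol barrier. One initial conformer stands behind the barrier. The guess of 14.0 kcal/mol for the barrier ended up 2.5 kcal/mol too low. The end minus the start is -0.8 kcal/mol, too little to call one the lower.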